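Let us begin with the anion on the board, `COC[C:4]1([C:7](=[O:6])[N-:8][O:5][C:9](C)=O)CCC1`. Its skeleton holds a four-membered carbon ring. The ring atom C4 carries a methoxymethyl group and the carbonyl carbon C7. C7 bears O6 and the negatively charged N8, and N8 is bonded to O5, the oxygen of an acetyl-bearing ester link to C9.

The step as a whole is `COC[C:4]1([C:7](=[O:6])[N-:8][O:5][C:9](C)=O)CCC1>>COC[C:4]1([N:8]=[C:7]=[O:6])CCC1.C[C:9](=O)[O-:5]`.

The step drawn here, read from left to right, is a Lossen rearrangement of an O-acyl hydroxamate anion to an isocyanate and a carboxylate ion.

Reading across the arrow, C4-N8 forms, C4-C7 breaks and N8-O5 breaks, so C4 trades its neighbour C7 for N8, and O5 departs with C9 in the carboxylate ion. C7-N8 rises to a double bond.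

That leaves us with open questions. Do these changes belong to one event, or does an intermediate lie between the two ends? As for the path, the path runs in one stage, and the saddle point on it has a single imaginary frequency of 503i cm-1.

What do the bonds look like there? We start from C4-C7 measuring 1.54 Å at the reactant end of the path, beside N8-O5 measuring 1.45 Å. The optimised saddle point has 2.10 Å for C4-N8 and 1.77 Å for C4-C7 and 2.13 Å for N8-O5 at the transition state.

By bond order is meant the Wiberg bond order in the IAO basis, by charge the IAO charge, at B3LYP-D3(BJ)/ma-def2-SVP (with p functions on hydrogen).

How far has each bond come? N8-O5 stands at 71% of its change in bond order at the transition state, while C4-C7 stands at 43% of its change in bond order. For the new bond, C4-N8 stands at 27% of its change in bond order. Where does that place the structure between the two ends? Here the saddle point is central.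

Now the two bonds at N8: which one goes on ahead along the path? Along the path C4-N8 lags behind N8-O5.

Where is the negative charge on its way? At the nitrogen we compare N8 with a charge of -0.40 e at the reactant end of the path with N8 with a charge of -0.30 e at the transition state. At the departing oxygen we compare O5 with a charge of -0.28 e at the reactant end of the path with O5 with a charge of -0.58 e at the transition state.

How high is the climb, then? Unless the sentence names something else, read every energy as electronic energy at ωB97M-V/def2-TZVP on geometries from B3LYP-D3(BJ)/ma-def2-SVP (with p functions on hydrogen) in a conductor-like polarizable continuum model of water and every barrier as measured from the minimum at the reactant end of the path; the geometries were optimised in that medium too. The calculation gives a barrier of 30.4 kcal/mol at ωB97M-V/def2-TZVP//B3LYP-D3(BJ)/ma-def2-SVP (with p functions on hydrogen) in a conductor-like polarizable continuum model of water, in electronic energy, above the minimum at the reactant end of the path.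

And where does the step end? It closes with a -31.6 kcal/mol reaction energy at ωB97M-V/def2-TZVP//B3LYP-D3(BJ)/ma-def2-SVP (with p functions on hydrogen) in a conductor-like polarizable continuum model of water, in electronic energy, between the minima at the two ends of the path.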